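Before any number, I look at what sits around the reacting atoms in `C[N+:3](C)([CH2-:4])[CH2:9][CH:6](C)C>>C[N:3](C)[CH3:4].C[C:6](C)=[CH2:9]`. N3 carries a formal plus charge and four carbon groups: two methyl groups, the methylene C4 with its formal minus charge, and the methylene C9. C9 is bonded to C6, a carbon with two methyl groups and one hydrogen, H6. The negative carbon and that hydrogen are the two ends of one chain of atoms: C4, N3, C9, C6, H6.

Comparing the two sides of the drawing, H6 ends up on C4, so H6-C4 forms while H6-C6 breaks. C9-N3 breaks too, which leaves the nitrogen neutral, and C6-C9 rises to a double bond. The amine keeps C4 as a new methyl group, and the alkene takes C6 and C9.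

The step drawn here, read from left to right, is an alpha',beta elimination of a free ammonium ylide over five centres, the ylide carbon taking the beta hydrogen, giving an alkene and a tertiary amine.

Anyone handed a single barrier for this step has three plain questions to ask. How high is the saddle point? How much does that figure move when the same structures are priced by another method? And where does the step end in energy?

For the energies below, unless the sentence names something else, read every energy as electronic energy at ωB97M-V/def2-TZVP on geometries from B3LYP-D3(BJ)/def2-SVP in the gas phase and every barrier as measured from the reactant at its lowest located minimum. The calculation puts the saddle point at a barrier of 13.5 kcal/mol at ωB97M-V/def2-TZVP//B3LYP-D3(BJ)/def2-SVP in the gas phase, in electronic energy, above the reactant at its lowest located minimum.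

Next, keep the structures and change only the method that prices them. On the geometries optimised at B3LYP-D3(BJ)/def2-SVP, the saddle point's and those of the minima on both sides, the barrier in electronic energy above the reactant at its lowest located minimum in the gas phase comes to 5.2 kcal/mol at B3LYP-D3(BJ)/def2-SVP, 11.7 kcal/mol at ωB97X-D/6-311+G(d,p), 11.4 kcal/mol at ωB97X-D/def2-TZVP and 13.5 kcal/mol at ωB97M-V/def2-TZVP.

Two of those figures can also be read as shifts from the method that made the geometries. Here, going from B3LYP-D3(BJ)/def2-SVP to ωB97X-D/6-311+G(d,p)//B3LYP-D3(BJ)/def2-SVP, in electronic energy in the gas phase, raises the barrier, counted from the reactant at its lowest located minimum, by 6.5 kcal/mol. Alongside that, going from B3LYP-D3(BJ)/def2-SVP to ωB97X-D/def2-TZVP//B3LYP-D3(BJ)/def2-SVP, in electronic energy in the gas phase, raises the barrier, counted from the reactant at its lowest located minimum, by 6.2 kcal/mol.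

That leaves the other end of the path. The step ends with a reaction energy of -44.2 kcal/mol at ωB97M-V/def2-TZVP//B3LYP-D3(BJ)/def2-SVP in the gas phase, in electronic energy, between the minima at the two ends of the path. It also carries a reaction energy of -49.1 kcal/mol at B3LYP-D3(BJ)/def2-SVP in the gas phase, in electronic energy, between the minima at the two ends of the path.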